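Let us put the step on the board: `Clc1cccc([N:6]=[N+:5]=[N-:4])c1.O=C1OC(=O)[CH:3]=[CH:1]1>>O=C1OC(=O)[C@@H:3]2[N:4]=[N:5][N:6](c3cccc(Cl)c3)[C@H:1]12`. In the azide, N6 carries the aryl ring, and the chlorine stands meta to that nitrogen. N5 is the central nitrogen, with the formal positive charge, and N4 is the terminal nitrogen, with the formal negative charge. In the other molecule, C1 and C3 are the two alkene carbons of a five-membered cyclic anhydride. Each of them bears one hydrogen and is bonded to a carbonyl carbon. A ring oxygen links those two carbonyl carbons.

Two bonds form, N6-C1 and N4-C3. C1-C3 drops to a single bond. N6-N5 drops to a single bond as well. A new five-membered ring closes through N4, N5, N6, C1 and C3, and it shares C1-C3 with the anhydride ring.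

The step drawn here, read from left to right, is a 1,3-dipolar cycloaddition of an azide to an alkene.

How high should the climb be, going by the structures alone? The forecaster reasoned that the filled orbital of the azide and the empty orbital of the alkene should control the barrier. It reasoned that the two carbonyl groups would pull electron density out of the double bond and would lower that empty orbital. This alkene should then react far more readily than a plain one. The forecaster judged that the meta chlorine would work weakly against the reaction, and that the carbonyl groups would outweigh it. One would therefore expect a barrier somewhat below that of a plain alkene.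

And the energy of the whole step? The forecaster reasoned that two new carbon-nitrogen sigma bonds would replace two pi bonds. It thought that the azide would lose some stabilisation and that the alkene would lose its conjugation with the carbonyl groups. The forecaster judged that the new ring would be only modestly stable, but that the two sigma bonds should still make the step distinctly exothermic.

Now we come to the climb itself, and we fix our terms: the setting, unless another is named: electronic energy, ωB97M-V/def2-TZVP//B3LYP-D3(BJ)/def2-SVP, the gas phase, with a barrier measured from the separated molecules. The calculation gives a barrier that comes to 16.7 kcal/mol in electronic energy above the separated molecules at ωB97M-V/def2-TZVP//B3LYP-D3(BJ)/def2-SVP in the gas phase. The blind forecast of 17.0 kcal/mol for the barrier in electronic energy above the separated molecules at ωB97M-V/def2-TZVP//B3LYP-D3(BJ)/def2-SVP in the gas phase came out 0.3 kcal/mol too high, which counts as a hit.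

Next we hold on to the saddle point and ask what becomes of the number. Keeping the structures of the saddle point and of the minima on both sides as B3LYP-D3(BJ)/def2-SVP gave them, the barrier in electronic energy above the separated molecules in the gas phase is 10.8 kcal/mol at B3LYP-D3(BJ)/def2-SVP, 17.9 kcal/mol at B3LYP/6-31G(d), 10.1 kcal/mol at PBE0-D3(BJ)/def2-SVP, 14.6 kcal/mol at ωB97X-D/def2-SVP and 16.7 kcal/mol at ωB97M-V/def2-TZVP. We then take the shifts one by one. First, going from B3LYP-D3(BJ)/def2-SVP to B3LYP/6-31G(d)//B3LYP-D3(BJ)/def2-SVP, in electronic energy in the gas phase, raises the barrier, counted from the separated molecules, by 7.1 kcal/mol. Second, going from B3LYP-D3(BJ)/def2-SVP to ωB97X-D/def2-SVP//B3LYP-D3(BJ)/def2-SVP, in electronic energy in the gas phase, raises the barrier, counted from the separated molecules, by 3.8 kcal/mol. Third, going from B3LYP-D3(BJ)/def2-SVP to PBE0-D3(BJ)/def2-SVP//B3LYP-D3(BJ)/def2-SVP, in electronic energy in the gas phase, moves the barrier, counted from the separated molecules, by 0.7 kcal/mol: the two values count as about the same.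

Where does the step lead? We write down a -24.1 kcal/mol reaction energy in electronic energy between the separate, relaxed molecules of the two sides at ωB97M-V/def2-TZVP//B3LYP-D3(BJ)/def2-SVP in the gas phase. The blind forecast of -32.0 kcal/mol for the reaction energy in electronic energy between the separate, relaxed molecules of the two sides at ωB97M-V/def2-TZVP//B3LYP-D3(BJ)/def2-SVP in the gas phase came out 7.9 kcal/mol too low. The path shows a -19.1 kcal/mol reaction energy in electronic energy between the minima at the two ends of the path at ωB97M-V/def2-TZVP//B3LYP-D3(BJ)/def2-SVP in the gas phase. The calculation also has a -15.1 kcal/mol reaction energy in electronic energy between the minima at the two ends of the path at B3LYP-D3(BJ)/def2-SVP in the gas phase.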